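`N[CH:3]=[CH2:8].N#C[CH:9]=O`

An amino group sits on C3, one end of the carbon-carbon double bond of `[CH2:8]=[CH:3]N`; the other end, C8, is a methylene end that bears two hydrogens and nothing else. In the partner `N#C[CH:9]=O`, formyl cyanide, C9 is a carbonyl carbon: it bears the oxygen, a cyano group and a single hydrogen, H9. As drawn, the reaction is `N[CH:3]=[CH2:8].N#C[CH:9]=O>>N#C[C:9](=O)[CH2:8][CH2:3]N`.

In this step a carbon-carbon bond forms, a carbon-hydrogen bond forms, a carbon-hydrogen bond breaks and a carbon-carbon double bond becomes a single bond; the steps of its class, steps that start from two molecules, taken from a public data set and computed anew, all share this pattern of bonds between the same elements. Of a structure only the changing bonds, and which of them have an atom in common, decide on membership; 10 non-hydrogen atoms is the largest member's size.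

Which bonds does H9 take part in? On the left of the arrow H9 stands on C9, on the right on C3. C9-H9 breaks and C3-H9 forms.

And the carbon atoms? C8-C9 forms, which joins the methylene end to the carbonyl carbon, and C8-C3 drops to a single bond.

How large is the ring of the reacting atoms at the saddle point? C3, C8, C9 and H9 form a ring of four atoms there.

What is new in the product `N#C[C:9](=O)[CH2:8][CH2:3]N`? C9 bears C8 where it bore H9, and C3 bears the former H9 beside its amino group. The chain now runs from the cyano group through C9, C8 and C3 to the amino group.

B3LYP-D3(BJ)/def2-SVP for energies, geometries and harmonic frequencies alike, ideal gases at 298.15 K and 1 atm each; in this class two molecules meet at the saddle point, and barriers count from the separated molecules. Three terms lead from the electronic barrier to the free energy of activation: zero-point energy, thermal enthalpy, and minus the temperature times the entropy, each as a change. This step's barrier: 28.0 kcal/mol in electronic energy, 40.8 kcal/mol in free energy; the correction is +12.8 kcal/mol. The entropy term alone comes to +13.3 kcal/mol: at the saddle point two molecules move as one unit, and free motion has turned into vibration. In the 72 steps counted for this class the median correction is +12.5 kcal/mol, four in five from +10.0 kcal/mol to +14.5 kcal/mol; this step's correction lies inside that range. To estimate a further step of this class, add 12.5 kcal/mol to its electronic barrier and expect to be within 2.5 kcal/mol, as for at least four in five counted steps. Here: 40.5 kcal/mol by the sum, 40.8 kcal/mol by the calculation: 0.3 kcal/mol apart, inside the margin.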